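Question: for the step `CCC[CH2:5][OH:3].C1CC[C:7](=[O:8])C1>>CCC[CH:5]=[O:3].C1CC[CH:7]([OH:8])C1`, how high is the barrier, and how do the bonds change along the path from the reactant end to the product end?

C5 carries the propyl chain, the hydroxyl oxygen O3 with its H3, and H5. C7 stands in a five-membered ring, flanked by two ring carbons, and carries the carbonyl oxygen O8. H5-C7 forms and H3-O8 forms; H5-C5 breaks and O3-H3 breaks. C5-O3 rises to a double bond and C7-O8 drops to a single bond. As drawn, from left to right, this step is an uncatalysed transfer of two hydrogens from an alcohol to a carbonyl group.

The forecaster reasoned that the ketone would have to accept H5 on its own, with no metal or acid at the carbonyl group. The forecaster reasoned that C5 would release H5 readily only once H3 was partly handed over to O8. The forecaster pictured a tight cyclic transition state, with H5 between two carbons and H3 between two oxygens. The forecaster judged that this tightness would set the barrier above the complex of the two partners. The forecaster reasoned that an aldehyde would be less stabilized than a ketone, and it concluded that the transition state should stand central. The forecaster reasoned that H5-C5 would change before H5-C7, since C7 would bind H5 only after the carbonyl group had pyramidalized. The forecaster expected H3 to move in step with H5 in a single stage, since each transfer should enable the other.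

Now the path. Unless something else is named, barriers are counted from the complex of the two partners and given in electronic energy, in the gas phase, at B3LYP-D3(BJ)/def2-SVP. By bond order is meant the Wiberg bond order in the IAO basis.

The atoms to watch are H5 and H3. The point at 3% of the stretch of the path in which the bonds change has an electronic energy at B3LYP-D3(BJ)/def2-SVP in the gas phase of 12.2 kcal/mol above the complex of the two partners, with 1.91 Å for H5-C7 (bond order 0.05), 1.60 Å for H3-O8 (0.12), 1.10 Å for H5-C5 (0.89), 0.98 Å for O3-H3 (0.76).

Where does the transition state lie? 48% of the stretch of the path in which the bonds change lies before the transition state. The blind forecast that the transition state would be central holds: at the transition state the four forming and breaking bonds stand, on average, at 52% of their change in bond order; under 40% counts as early and over 60% as late, so it is central; the per cent of the stretch measures something else, the place on the way.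

How high is the climb to it? The calculation has a 38.2 kcal/mol barrier at ωB97M-V/def2-TZVP//B3LYP-D3(BJ)/def2-SVP in the gas phase, in electronic energy, above the complex of the two partners. Beside it stands a 33.8 kcal/mol barrier at B3LYP-D3(BJ)/def2-SVP in the gas phase, in electronic energy, above the complex of the two partners. The blind forecast of 40.0 kcal/mol for the barrier in electronic energy above the complex of the two partners at B3LYP-D3(BJ)/def2-SVP in the gas phase was 6.2 kcal/mol too high.

Do the bonds change together or one after the other? Along the path H3-O8 and H5-C7 change together. As for the sequence at H5, the blind forecast that H5-C5 would change before H5-C7 along the path stays open: the calculation does not settle it. On the shape of the path, the forecast that the path would run in one stage holds: the path has a single stage.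

The bonds to read next are H5-C7 and H3-O8, with H5-C5 and O3-H3 beside them. The point at 50% of the stretch of the path in which the bonds change has an electronic energy at B3LYP-D3(BJ)/def2-SVP in the gas phase of 33.6 kcal/mol above the complex of the two partners, with 1.31 Å for H5-C7 (bond order 0.50), 1.13 Å for H3-O8 (0.51), 1.36 Å for H5-C5 (0.42), 1.26 Å for O3-H3 (0.36).

From the point at 50% of that stretch the energy has 27.1 kcal/mol yet to fall to the minimum at the product end of the path. The step comes with a 6.5 kcal/mol reaction energy at B3LYP-D3(BJ)/def2-SVP in the gas phase, in electronic energy, between the minima at the two ends of the path.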